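`COC(=O)[C:9]1=[C:1](C(F)(F)F)[N:8](C)[C:5](=[O:10])[C:7]1=O>>COC(=O)[C:9](/[C:1](C(F)(F)F)=[N:8]/C)=[C:7]=O.[C-:5]#[O+:10]`

`COC(=O)[C:9]1=[C:1](c2c(F)c(F)c(F)c(F)c2F)[N:8](C)[C:5](=[O:10])[C:7]1=[O:4]>>COC(=O)[C:9](/[C:1](c1c(F)c(F)c(F)c(F)c1F)=[N:8]/C)=[C:7]=[O:4].[C-:5]#[O+:10]`

Taken from left to right as drawn, the one reaction is a loss of carbon monoxide from a pyrrole-2,3-dione to an imidoylketene and so is the other.

The single change between the two structures is the group on C1: the trifluoromethyl member carries a trifluoromethyl group there, the pentafluorophenyl member a pentafluorophenyl ring, bound through one of its carbons. On the left-hand side of each reaction stands one molecule, a five-membered ring with two neighbouring ring carbonyl groups. On the right-hand side stand two molecules: an open-chain imidoylketene and carbon monoxide. Going round the ring, the atoms run C9, C1, N8, C5, C7 and back to C9.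

Two bonds are gone on the right-hand side: N8-C5 and C5-C7. C5 is then bonded to O10 alone, and C5-O10 rises to the triple bond of carbon monoxide. N8-C1 rises to a double bond, the imine of the open-chain product. C9-C1, the double bond of the ring, drops to a single bond. C7-C9 rises to a double bond, and C7 and C9 are now the ketene carbons.

The changed group stands on C1 on both sides, directly on an atom whose bonds change: C1 is one end of N8-C1 and of C9-C1. C5, the atom at both broken bonds, stands one atom beyond N8 from C1 on the left-hand side.

Reactants and products keep the structures optimised at B3LYP-D3(BJ)/def2-SVP, where their harmonic frequencies are computed as well; right-hand side less left-hand side, taken between the separate, relaxed molecules of the two sides: that is either member's reaction energy; two reaction energies within 1.0 kcal/mol of each other are too close to call; otherwise the more negative one is named as the lower; the reaction energies compared come from the single level B3LYP-D3(BJ)/def2-SVP, for the gas phase; a molecule's zero-point-corrected energy takes in, beside the electronic energy, the energy that its harmonic vibrations keep at absolute zero.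

In electronic energy the trifluoromethyl member shows a reaction energy of 35.2 kcal/mol, the pentafluorophenyl member one of 37.2 kcal/mol; the trifluoromethyl member's reaction energy is the lower of the two, by 2.0 kcal/mol.

The trifluoromethyl member's reaction energy in the zero-point-corrected energy amounts to 30.6 kcal/mol, the pentafluorophenyl member's to 32.5 kcal/mol; the trifluoromethyl member's reaction energy is the lower of the two, by 1.9 kcal/mol.

The difference, the pentafluorophenyl member's reaction energy less the trifluoromethyl member's, is what a formal exchange would cost or give: the pentafluorophenyl member's reaction forwards together with the trifluoromethyl member's backwards.

From electronic energy to the zero-point-corrected energy, -4.6 kcal/mol is the shift of the trifluoromethyl member's reaction energy and -4.7 kcal/mol that of the pentafluorophenyl member's; the difference reads +2.0 kcal/mol in electronic energy and +1.9 kcal/mol in the zero-point-corrected energy and so changes by 0.1 kcal/mol.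

The count for this class covers 202 pairs built from 139 reactions: one reaction energy shifts by 4.8 kcal/mol and a pair's difference by 0.1 kcal/mol (median sizes); in eight pairs out of ten the difference changes by 0.2 kcal/mol at most; a lower member is named in electronic energy in 150 pairs; in the zero-point-corrected energy that member stays lower in 149, gives way in none, and the call is too close in 1; this pair is part of that count.

For a pair of the class that was not counted, take the difference in the zero-point-corrected energy to be its value in electronic energy: within 0.2 kcal/mol of that value eight times out of ten; of the 150 ranked pairs the ranking survives in 149; single reaction energies are shifted at least twice as much, 4.8 kcal/mol against 0.1 kcal/mol in the median; the counts compare one setting with the other and give no verdict on the harmonic treatment.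

The rule, applied to this pair, misses by 0.1 kcal/mol, within the 0.2 kcal/mol allowed; and the trifluoromethyl member keeps the lower reaction energy from electronic energy to the zero-point-corrected energy.

How often such an estimate holds was counted on some computed cases of the class; for further cases it may hold less often.

With the geometries unchanged, a better level, ωB97M-V/def2-TZVP, gives electronic reaction energies of +24.4 kcal/mol for the trifluoromethyl member and +26.2 kcal/mol for the pentafluorophenyl member.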